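`[CH3:6][OH:5].N#Cc1cccc([C:7](C(F)(F)F)=[O:3])c1>>[CH2:6]=[O:5].N#Cc1cccc([C@@H:7](C(F)(F)F)[OH:3])c1`

`[CH3:6][OH:5].FC(F)(F)[C:7](c1ccccn1)=[O:3]>>[CH2:6]=[O:5].FC(F)(F)[C@H:7](c1ccccn1)[OH:3]`

The two reactions shown share their class: either one, taken from left to right as drawn, is an uncatalysed transfer of two hydrogens from an alcohol to a carbonyl group.

The single change between the two structures is the ring on C7: the 3-cyanophenyl member carries a benzene ring with a cyano group in the meta position, and the 2-pyridyl member carries a pyridine ring joined through the carbon next to its nitrogen. The left-hand side of each reaction holds methanol, in which C6 bears H6 and O5 bears H5, and a trifluoromethyl ketone, in which C7 is the carbonyl carbon, double-bonded to O3. The right-hand side holds formaldehyde and a secondary alcohol, in which C7 bears the former H6 and O3 bears the former H5. The bonds H6-C7 and H5-O3 are new on the right-hand side, and the bonds H6-C6 and O5-H5 are gone. C6-O5 rises to a double bond, and C7-O3 drops to a single bond. On both sides of each reaction, the varied ring stands directly on C7, an atom whose bonds change. In the 2-pyridyl member, the ring nitrogen is bonded to the ring carbon that carries C7. In the 3-cyanophenyl member, one ring atom separates the ring carbon that carries C7 from the ring carbon that bears the cyano group.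

Neither the kind of energy nor the medium changes: each number is an electronic reaction energy in the gas phase; the structures of reactants and products were optimised once, at B3LYP-D3(BJ)/def2-SVP, and both levels use them; both reaction energies are defined alike: the difference between the separate, relaxed molecules of the two sides, with the left-hand side subtracted; a difference of 1.0 kcal/mol or less is too close to call; above that, the lower reaction energy is the more negative or less positive one.

At B3LYP-D3(BJ)/def2-SVP the reaction energy of the 3-cyanophenyl member is 1.3 kcal/mol and that of the 2-pyridyl member -3.0 kcal/mol; the 2-pyridyl member's reaction energy is the lower of the two, by 4.3 kcal/mol.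

At B3LYP-D3(BJ)/def2-TZVP, 2.4 kcal/mol is computed as the reaction energy of the 3-cyanophenyl member, -1.7 kcal/mol as that of the 2-pyridyl member: the 2-pyridyl member is lower in reaction energy by 4.1 kcal/mol.

The difference, the 2-pyridyl member's reaction energy less the 3-cyanophenyl member's, is what a formal exchange would cost or give: the 2-pyridyl member's reaction forwards together with the 3-cyanophenyl member's backwards.

The shifts from B3LYP-D3(BJ)/def2-SVP to B3LYP-D3(BJ)/def2-TZVP are +1.1 kcal/mol (the 3-cyanophenyl member) and +1.3 kcal/mol (the 2-pyridyl member): the difference goes from -4.3 kcal/mol to -4.1 kcal/mol, a change of 0.2 kcal/mol.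

For this class the count runs over 249 pairs, which draw on 225 reactions: by size, reaction energies shift by 1.0 kcal/mol in the median and differences change by 0.4 kcal/mol; eight in ten differences change by no more than 0.8 kcal/mol; a lower member can be named at B3LYP-D3(BJ)/def2-SVP in 157 pairs: at B3LYP-D3(BJ)/def2-TZVP the same member is lower in 146, the other in none, and the call is too close in 11; this pair was itself counted.

For a pair of the class that was not counted, the difference at B3LYP-D3(BJ)/def2-SVP serves as the estimate at B3LYP-D3(BJ)/def2-TZVP, to within 0.8 kcal/mol eight times out of ten; in 146 of the 157 ranked pairs the lower member stays the same; one reaction energy alone shifts by 1.0 kcal/mol in the median, at least double the 0.4 kcal/mol of a difference; the 0.8 kcal/mol reflects how the differences scatter, not how accurate either level is.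

Held against that rule, this pair's difference changes by 0.2 kcal/mol, within the rule's 0.8 kcal/mol; the ranking is the same both times: the 2-pyridyl member lies lower at B3LYP-D3(BJ)/def2-SVP and at B3LYP-D3(BJ)/def2-TZVP.

How often such an estimate holds was counted on some computed cases of the class; for further cases it may hold less often.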